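Stay with me at the reactant end of the path, and keep the whole reaction in front of you: `COC(=O)[C:5]1=[C:8](COC(C)=O)[CH2:7][S:1](=O)(=O)[CH2:3]1>>COC(=O)[C:5]([C:8](COC(C)=O)=[CH2:7])=[CH2:3].O=[S:1]=O`. Take the left side. You have a five-membered ring built from S1, C3, C5, C8 and C7. What does S1 hold? It holds two oxygens and two methylene carbons, C3 and C7. Opposite S1, the ring carries its double bond, C5-C8. C5 bears the methyl ester group, and C8 bears the acetoxymethyl group. Now take the right side. What has become of the ring? It is gone: you find the diene `C=C(COC(C)=O)C(=C)C(=O)OC` and, apart from it, sulfur dioxide `O=[S:1]=O`, which has taken S1 and both of its oxygens.

As drawn, from left to right, this step is a cheletropic loss of sulfur dioxide from a 3-sulfolene to a diene.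

Now list what has to change, bond by bond. C7-S1 breaks. C3-S1 breaks. C7-C8 rises to a double bond, C5-C3 rises to a double bond, and C8-C5 drops to a single bond. Notice that the new double bonds end at the two carbons that lose S1, C7 and C3.

You need two conventions for the walk along the path. The level is B3LYP-D3(BJ)/def2-SVP in the gas phase and the energies are given in electronic energy, unless something else is named; a barrier is counted from the minimum at the reactant end of the path. Bond orders are Wiberg bond orders in the IAO basis.

Keep your eye on C7-S1 and C3-S1, the two bonds that S1 has to give up. Where does the transition state lie? The transition state lies at 45% of the stretch of the path in which the bonds change, and judged by how far the bond changes have come, the transition state is central. Look at those same two bonds at the saddle point. In the calculation, 45% into the stretch of the path in which the bonds change, the electronic energy at B3LYP-D3(BJ)/def2-SVP in the gas phase stands at 19.5 kcal/mol above the minimum at the reactant end of the path; C7-S1 is 2.26 Å long (bond order 0.37), C3-S1 is 2.43 Å long (0.28).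

How high is that climb? The path has a barrier in electronic energy above the minimum at the reactant end of the path at B3LYP-D3(BJ)/def2-SVP in the gas phase that comes to 19.5 kcal/mol. Beside it stands a barrier in electronic energy above the minimum at the reactant end of the path at ωB97M-V/def2-TZVP//B3LYP-D3(BJ)/def2-SVP in the gas phase that comes to 33.4 kcal/mol.

Now for the two bonds to S1 once more. Do they break together, or one after the other? Along the path the bonds change in one stage. C3-S1 reaches half of its change at 37% of the stretch of the path in which the bonds change, and C7-S1 reaches half of its change at 45% of that stretch.

Go on along the path and check C7-S1 and C3-S1 one more time. Further on, 99% into the stretch of the path in which the bonds change, the electronic energy at B3LYP-D3(BJ)/def2-SVP in the gas phase stands at 8.8 kcal/mol above the minimum at the reactant end of the path; C7-S1 is 2.90 Å long (bond order 0.05), C3-S1 is 2.99 Å long (0.03). The point at 99% of that stretch is not the path's end: its energy stands 6.1 kcal/mol above the minimum at the product end of the path. The step has a reaction energy in electronic energy between the minima at the two ends of the path at B3LYP-D3(BJ)/def2-SVP in the gas phase that comes to 2.7 kcal/mol. Oxidised sulfur needs a larger basis than def2-SVP. On the same geometries the more reliable ωB97M-V/def2-TZVP gives this step a reaction energy of +13.9 kcal/mol.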